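`Fc1cc(F)cc([CH2:3][OH:4])c1.C[C:1](C(F)(F)F)=[O:7]>>Fc1cc(F)cc([CH:3]=[O:4])c1.C[C@@H:1](C(F)(F)F)[OH:7]`

`Brc1ccc([CH2:3][OH:4])cc1.C[C:1](C(F)(F)F)=[O:7]>>Brc1ccc([CH:3]=[O:4])cc1.C[C@@H:1](C(F)(F)F)[OH:7]`

Each of the two reactions drawn here, read from left to right, is an uncatalysed transfer of two hydrogens from an alcohol to a carbonyl group.

The 3,5-difluorophenyl member and the 4-bromophenyl member share one partner, the ketone `C[C:1](C(F)(F)F)=[O:7]`, whose carbonyl carbon C1 carries a methyl group and a trifluoromethyl group and is double-bonded to O7. They also share the reacting unit of the other partner, a primary benzylic alcohol: the carbon C3 stands on an aromatic ring and bears the hydroxyl oxygen O4, with its hydrogen H4, and two hydrogens, of which H3 is the one transferred. In both members two bonds form, H3-C1 and H4-O7, and two break, H3-C3 and O4-H4; C3-O4 rises to a double bond and C1-O7 drops to a single bond. The aryl group on C3 is what differs: the 3,5-difluorophenyl member has the alcohol `[OH:4][CH2:3]c1cc(F)cc(F)c1` and the 4-bromophenyl member has the alcohol `[OH:4][CH2:3]c1ccc(Br)cc1`. This group stands directly on C3, an atom whose bond to H3 breaks. Its halogens stand further off, on the ring and on no reacting atom: two fluorines occupy the two meta positions relative to the ring carbon bearing C3 in the 3,5-difluorophenyl member, and one bromine occupies the para position in the 4-bromophenyl member. The products are the aldehydes `[O:4]=[CH:3]c1cc(F)cc(F)c1` and `[O:4]=[CH:3]c1ccc(Br)cc1`, respectively, and in both members the alcohol `C[C@H:1]([OH:7])C(F)(F)F`, in which C1 holds the former H3 and O7 holds the former H4.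

No structure is optimised anew for the other kind of energy: geometries and harmonic frequencies are those of B3LYP-D3(BJ)/def2-SVP; the barriers are given at B3LYP-D3(BJ)/def2-SVP, in the gas phase, all of them; for either member a barrier is the height above the separated molecules; gaps of 1.0 kcal/mol or less are left uncalled; 298.15 K and 1 atm, ideal gas, are the conditions of the free energies; two freely moving molecules have become one body at the saddle point, which trades translation and rotation for vibration, and the free energy counts this trade where the electronic energy does not.

In electronic energy, the 3,5-difluorophenyl member has a barrier of 15.4 kcal/mol and the 4-bromophenyl member one of 14.3 kcal/mol; the 4-bromophenyl member's is the lower by 1.1 kcal/mol.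

The barriers in free energy are 25.6 kcal/mol for the 3,5-difluorophenyl member and 24.8 kcal/mol for the 4-bromophenyl member, a gap of 0.8 kcal/mol: too close to call.

Between electronic energy and free energy the two barriers move by +10.2 kcal/mol (the 3,5-difluorophenyl member) and +10.5 kcal/mol (the 4-bromophenyl member); the gap between the two, counted as the 4-bromophenyl member's barrier less the 3,5-difluorophenyl member's, changes from -1.1 kcal/mol to -0.8 kcal/mol, by 0.3 kcal/mol.

Across 250 counted pairs of 226 reactions in this class, the sizes of the moves have these medians: 9.8 kcal/mol for a barrier, 0.5 kcal/mol for a gap; for eight of ten gaps the move is 0.9 kcal/mol or less; of the 136 pairs whose gap is called in electronic energy, the order in free energy is the same in 110, the reverse in none and too close to call in 26; the count takes in this pair too.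

For a further pair of this class, take the gap in electronic energy as the estimate of the gap in free energy, usually to within 0.9 kcal/mol; a single barrier is another matter: its median move, 9.8 kcal/mol, is at least twice the gap's, 0.5 kcal/mol; these numbers leave aside how near the harmonic treatment comes to the truth.

Here the gap moves by 0.3 kcal/mol, which is within the allowance of 0.9 kcal/mol; the pair's order, called in electronic energy, comes too close to call in free energy.

How often such an estimate holds was counted on some computed cases of the class; for further cases it may hold less often.

On the same geometries the more reliable ωB97M-V/def2-TZVP gives electronic barriers of 25.7 kcal/mol for the 3,5-difluorophenyl member and 24.7 kcal/mol for the 4-bromophenyl member.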